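`O=C/[C:1](=[CH:9]\CCC[CH:2]=[CH2:7])[CH:8]=[CH2:4]`

Two bonds have to be made, C9-C2 and C4-C7, and the whole change as drawn is `O=C/[C:1](=[CH:9]\CCC[CH:2]=[CH2:7])[CH:8]=[CH2:4]>>O=C[C:1]1=[CH:8][CH2:4][CH2:7][C@@H:2]2CCC[C@H:9]21`. As drawn, from left to right, this step is an intramolecular Diels-Alder reaction. Reading the left side, C9 and C1 share a double bond, C8 and C4 share another, and the single bond C1-C8 joins the two. C1 also carries the aldehyde group. C2 and C7 share the double bond at the end of the chain, and three methylene groups link C2 back to C9. So C9 and C2 are tied to each other through the chain, while C4 and C7 are the two free methylene ends. In the product, C9-C1, C8-C4 and C2-C7 are drawn as single bonds and C1-C8 is a double bond. The product as drawn carries a six-membered ring fused to a five-membered ring. The aldehyde group stays on C1.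

For anyone planning to use this step, two things are open. How high is the barrier on the way to that product? And how far does the figure differ from one level of theory to the next, for this same saddle point?

The saddle point and the minima on both sides were optimised at B3LYP-D3(BJ)/def2-SVP, and at that saddle point the ring fusion is trans. The other levels are single points on those optimised structures. The setting, unless another is named: electronic energy, B3LYP-D3(BJ)/def2-SVP, the gas phase, with a barrier measured from the reactant at its lowest located minimum.

Take the shifts one at a time, each counted from the level of the optimisation. To begin, set against B3LYP-D3(BJ)/def2-SVP, PBE0-D3(BJ)/def2-SVP//B3LYP-D3(BJ)/def2-SVP lowers the barrier, counted from the reactant at its lowest located minimum, by 2.7 kcal/mol; both barriers are in electronic energy in the gas phase. Next in line, set against B3LYP-D3(BJ)/def2-SVP, M06-2X/6-31G(d)//B3LYP-D3(BJ)/def2-SVP raises the barrier, counted from the reactant at its lowest located minimum, by 1.8 kcal/mol; both barriers are in electronic energy in the gas phase. For the third single point, set against B3LYP-D3(BJ)/def2-SVP, ωB97X-D/def2-TZVP//B3LYP-D3(BJ)/def2-SVP raises the barrier, counted from the reactant at its lowest located minimum, by 5.4 kcal/mol; both barriers are in electronic energy in the gas phase.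

Now the heights themselves, in the same order, as a chemist copies them into a notebook. The list opens with a barrier of 18.1 kcal/mol above the reactant at its lowest located minimum, in electronic energy at B3LYP-D3(BJ)/def2-SVP in the gas phase. The next line holds a barrier of 15.4 kcal/mol above the reactant at its lowest located minimum, in electronic energy at PBE0-D3(BJ)/def2-SVP//B3LYP-D3(BJ)/def2-SVP in the gas phase. Then comes a barrier of 19.9 kcal/mol above the reactant at its lowest located minimum, in electronic energy at M06-2X/6-31G(d)//B3LYP-D3(BJ)/def2-SVP in the gas phase. The list closes with a barrier of 23.5 kcal/mol above the reactant at its lowest located minimum, in electronic energy at ωB97X-D/def2-TZVP//B3LYP-D3(BJ)/def2-SVP in the gas phase.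

The same four levels also price the whole step, from the open chain to the fused rings. Here the list opens with a -39.0 kcal/mol reaction energy between the reactant and the product, each at its lowest located minimum, in electronic energy at B3LYP-D3(BJ)/def2-SVP in the gas phase. The next line holds a -49.9 kcal/mol reaction energy between the reactant and the product, each at its lowest located minimum, in electronic energy at PBE0-D3(BJ)/def2-SVP//B3LYP-D3(BJ)/def2-SVP in the gas phase. Then comes a -45.0 kcal/mol reaction energy between the reactant and the product, each at its lowest located minimum, in electronic energy at M06-2X/6-31G(d)//B3LYP-D3(BJ)/def2-SVP in the gas phase. The list closes with a -42.3 kcal/mol reaction energy between the reactant and the product, each at its lowest located minimum, in electronic energy at ωB97X-D/def2-TZVP//B3LYP-D3(BJ)/def2-SVP in the gas phase.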